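Student: How high is the barrier of this step, and which of the quoted numbers should I call the barrier?

Tutor: Start with the drawing: `Cl[C:8]#[N+:7][N-:2]c1ccccc1.CO/[CH:9]=[CH:6]/C>>CO[C@@H:9]1[C:8](Cl)=[N:7][N:2](c2ccccc2)[C@H:6]1C`. In the first reactant, C8 carries the chlorine and N2 carries the phenyl group, with N7 between them. In the second, C9 carries the methoxy group and C6 carries the methyl group. C8-C9 and N2-C6 are the two new bonds, so a ring of five atoms closes. The step drawn here, read from left to right, is a 1,3-dipolar cycloaddition of a nitrile imine to an alkene.

The forecaster reasoned that the oxygen on the alkene would narrow the orbital gap. It argued that joining C8 to the oxygen-bearing C9 would be the less favourable orbital pairing and that the lost conjugation of the methoxy group would raise the barrier. For the reaction energy, the forecaster reasoned that two sigma bonds and a ring would replace a carbon-carbon pi bond and the nitrile imine pi system, which should make the step exothermic.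

To go from the structures to energies, unless something else is named, an energy here is an electronic energy at ωB97M-V/def2-TZVP on geometries from B3LYP-D3(BJ)/def2-SVP in the gas phase and a barrier is counted from the separated molecules. The calculation gives a 5.5 kcal/mol barrier above the separated molecules, in electronic energy at ωB97M-V/def2-TZVP//B3LYP-D3(BJ)/def2-SVP in the gas phase. The blind forecast of 14.0 kcal/mol for the barrier in electronic energy above the separated molecules at ωB97M-V/def2-TZVP//B3LYP-D3(BJ)/def2-SVP in the gas phase turned out 8.5 kcal/mol too high.

Now take the kinds of energy in turn. Zero-point energy comes in with a 6.0 kcal/mol barrier above the separated molecules, in electronic energy with zero-point energy at ωB97M-V/def2-TZVP//B3LYP-D3(BJ)/def2-SVP in the gas phase. Enthalpy brings a 5.8 kcal/mol barrier above the separated molecules, in enthalpy at ωB97M-V/def2-TZVP//B3LYP-D3(BJ)/def2-SVP in the gas phase. Free energy comes next, with an 18.4 kcal/mol barrier above the separated molecules, in free energy (harmonic, 1 atm) at ωB97M-V/def2-TZVP//B3LYP-D3(BJ)/def2-SVP in the gas phase. Going from electronic energy to free energy (harmonic, 1 atm) at B3LYP-D3(BJ)/def2-SVP in the gas phase raises the barrier, counted from the separated molecules, by 12.9 kcal/mol.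

The treatment of low modes after Grimme gives each vibration an entropy between that of a harmonic oscillator and that of a free rotor, the softer vibrations lying closer to the rotor, while zero-point energy and enthalpy stay harmonic. This treatment brings a 19.5 kcal/mol barrier above the separated molecules, in free energy (low modes after Grimme, 1 atm) at ωB97M-V/def2-TZVP//B3LYP-D3(BJ)/def2-SVP in the gas phase. A switch of the standard state brings a 16.5 kcal/mol barrier above the separated molecules, in free energy (harmonic, 1 M) at ωB97M-V/def2-TZVP//B3LYP-D3(BJ)/def2-SVP in the gas phase. The same switch with the low-mode treatment brings a 17.6 kcal/mol barrier above the separated molecules, in free energy (low modes after Grimme, 1 M) at ωB97M-V/def2-TZVP//B3LYP-D3(BJ)/def2-SVP in the gas phase.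

Next, where does the count begin? The two partners can form a complex, and counting from it gives an 11.9 kcal/mol barrier above the complex of the two partners, in electronic energy at ωB97M-V/def2-TZVP//B3LYP-D3(BJ)/def2-SVP in the gas phase. The same zero also serves for free energy, with a 13.4 kcal/mol barrier above the complex of the two partners, in free energy (harmonic, 1 atm) at ωB97M-V/def2-TZVP//B3LYP-D3(BJ)/def2-SVP in the gas phase. The gap between the two zeros can also be read on the geometry level itself. Counted from the complex of the two partners the barrier in electronic energy at B3LYP-D3(BJ)/def2-SVP in the gas phase is 7.7 kcal/mol higher than counted from the separated molecules. One caution: in a basis of this size each partner borrows the other's basis functions once the two are close, which lowers the complex and the transition state by a few kcal/mol against the separated molecules (basis-set superposition).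

That leaves the question of where the step leads. The step has a -73.3 kcal/mol reaction energy between the separate, relaxed molecules of the two sides, in electronic energy at ωB97M-V/def2-TZVP//B3LYP-D3(BJ)/def2-SVP in the gas phase. Its path has a -66.8 kcal/mol reaction energy between the minima at the two ends of the path, in electronic energy at ωB97M-V/def2-TZVP//B3LYP-D3(BJ)/def2-SVP in the gas phase. The geometry level has a -59.2 kcal/mol reaction energy between the minima at the two ends of the path, in electronic energy at B3LYP-D3(BJ)/def2-SVP in the gas phase. The blind forecast of -45.0 kcal/mol for the reaction energy in electronic energy between the separate, relaxed molecules of the two sides at ωB97M-V/def2-TZVP//B3LYP-D3(BJ)/def2-SVP in the gas phase turned out 28.3 kcal/mol too high.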